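Groups first, read off `C[C:4]1=[CH:8][CH2:1][N:7]=[N:3][C@H:5]1C>>C/[C:4]([CH:8]=[CH2:1])=[CH:5]/C.[N:7]#[N:3]`: C5 carries a methyl group and one hydrogen and is the ring's stereocentre, C1 is a plain methylene with no group on it, C4, the ring carbon next to C5, carries the second methyl group, and C8 has a single hydrogen. The reactant is a six-membered ring with two adjacent nitrogens, running C1, N7, N3, C5, C4, C8 and back to C1, with a double bond between N7 and N3 and another between C4 and C8. Both carbon-nitrogen bonds of the ring go in this step: C1-N7 breaks and C5-N3 breaks, which opens the ring and sends N3 and N7 off as dinitrogen, with N3-N7 rising to a triple bond. C1-C8 rises to a double bond, C4-C5 rises to a double bond, and C8-C4 drops to a single bond. The carbon product is an open-chain diene with C1 as a methylene end; C5 is now a double-bond carbon bearing a hydrogen and its methyl group, and that double bond is stereogenic. A card (the numbers of one class's reactions, counted together) of this reaction's class rests on 48 reactions that we have computed ourselves; each is, as drawn, a retro-Diels-Alder loss of dinitrogen from a 3,6-dihydropyridazine to a diene; without exception they start from a 3,6-dihydropyridazine with groups beside nitrogen and on the double bond; of each the card counts the path that forms the new stereogenic double bond in the (Z) form. Energies are electronic energies at ωB97M-V/def2-TZVP//B3LYP-D3(BJ)/def2-SVP in the gas phase; a barrier counts from the minimum at the reactant end of the path. From 11.0 kcal/mol to 16.7 kcal/mol run the middle eight tenths of the card's barriers; the median of all is 14.0 kcal/mol. On its own members, one left out at a time, the card's estimate errs by 2.1 kcal/mol on the mean and stays within two kcal/mol for 40% of them. Left out in its turn, this reaction is given 14.0 kcal/mol. The calculation on this reaction itself puts the barrier at 17.7 kcal/mol. Among the card's barriers this one lies over the upper end of the span that holds eight of ten. 3.7 kcal/mol too low: so the estimate came out, a miss larger than the card's mean error of 2.1 kcal/mol. Of the two breaking bonds the card counts, in each reaction, the shorter and the longer; at the saddle point, in eight of ten of the card's reactions the shorter breaking bond (C5-N3 here) measures between 1.71 Å and 1.84 Å; the card's estimate is 1.80 Å, the calculated length 1.85 Å; in eight of ten of the card's reactions the longer breaking bond (C1-N7 here) measures between 1.85 Å and 1.97 Å; the card's estimate is 1.88 Å, the calculated length 1.88 Å.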